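The forecaster could see the drawn step, `CC[N+:4](=[CH2:5])[O-:8].CCC(=O)/[CH:2]=[CH:3]/C>>CCC(=O)[C@H:2]1[O:8][N:4](CC)[CH2:5][C@@H:3]1C`, along with the bonds that change, the level and the medium. It could see no number of the calculation.

The step drawn here, read from left to right, is a 1,3-dipolar cycloaddition of a nitrone to an alkene. Partner A is `[CH2:5]=[N+:4]([O-:8])CC`, which bears N4, C5 and O8, and partner B is `C/[CH:3]=[CH:2]/C(=O)CC`, which bears C2 and C3.

What must change? The bonds C5-C3 and O8-C2 form, C5-N4 drops to a single bond, and C3-C2 drops to a single bond. In the product a ring of five atoms holds O8, N4, C5, C3 and C2, with the propanoyl group on C2, the methyl group on C3 and the ethyl group on N4. C5 bears only hydrogens.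

Which of the forming bonds should be the shorter one at the transition state? The forecaster reasoned that the hydrogens on C5 made it the most reactive end of partner A. It expected the ketone to polarise the alkene and C3 to take the attack. It expected C5-C3 to be the more developed bond and O8-C2 to be the longer one.

How high should the barrier be? The forecaster reasoned that the free energy would carry the cost of organising two partners into a cyclic arrangement on top of the electronic barrier. It judged the height from what additions of this sort to activated alkenes should need.

And what should the transition state look like? The forecaster reasoned that the forming bonds would still be long and the carbons only partly pyramidalised, and it concluded that the transition state would be central.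

Now the geometry of the saddle point. The optimised structure has C5-C3 at 2.00 Å at the transition state. The forecast of 2.18 Å for C5-C3 is 0.18 Å longer than the calculated value. Concerning the oxygen end, the calculation has O8-C2 at 2.31 Å. The forecast of 2.32 Å for O8-C2 is 0.01 Å longer than the calculated value and counts as a hit. In the product the ring has C5-C3 at 1.54 Å at the product end of the path and O8-C2 at 1.45 Å.

The next question concerns the bonds themselves. By bond order is meant the Wiberg bond order in the IAO basis, by charge the IAO charge, at B3LYP-D3(BJ)/def2-SVP. The saddle point carries a bond order of 0.50 for C5-C3 at the transition state and a bond order of 0.25 for O8-C2. The bonds already present stand at a bond order of 1.30 for C5-N4, a bond order of 1.41 for C3-C2 and a bond order of 1.30 for N4-O8. C5-C3 has covered 50% of the way to its product bond order, and O8-C2 has covered 26% of the way to its product bond order. The two forming bonds have made 38% of their change in bond order on average. The blind forecast that the transition state would be central does not hold: the transition state is early.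

What moves across the saddle point? The optimised structure has a single imaginary frequency of 443i cm-1. C5-C3 makes up 90% of the stretching of the two forming bonds in the imaginary mode, and O8-C2 makes up 10% of the stretching of the two forming bonds in the imaginary mode. In the calculation along the path the bonds change in one stage. The saddle point shows a synchronicity of 0.68 at the transition state.

How much charge crosses between the partners? Partner A has given up 0.10 e of charge at the transition state, and partner B has taken up 0.10 e of charge at the transition state. On the frontier orbitals, the gap from the HOMO of partner A to the LUMO of partner B at B3LYP-D3(BJ)/def2-SVP, 4.7 eV, is smaller than the gap from the HOMO of partner B to the LUMO of partner A at B3LYP-D3(BJ)/def2-SVP, 6.0 eV.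

Which energies go with this geometry? The level is ωB97M-V/def2-TZVP//B3LYP-D3(BJ)/def2-SVP in the gas phase, the energies are given in free energy (low modes after Grimme, 1 M) and a barrier is counted from the complex of the two partners, unless something else is named. For the deformation of the partners, the electronic distortion energy of partner B at B3LYP-D3(BJ)/def2-SVP in the gas phase, 10.8 kcal/mol, is smaller than that of partner A, 15.0 kcal/mol. Set beside these stands an electronic interaction energy of -24.4 kcal/mol between the two distorted partners at the transition state at B3LYP-D3(BJ)/def2-SVP in the gas phase. Over the step as a whole the calculation has a reaction energy of -18.6 kcal/mol at ωB97M-V/def2-TZVP//B3LYP-D3(BJ)/def2-SVP in the gas phase, in free energy (low modes after Grimme, 1 M), between the minima at the two ends of the path.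

How high is the barrier? On the geometries optimised at B3LYP-D3(BJ)/def2-SVP, the saddle point's and those of the minima on both sides, the barrier in free energy (low modes after Grimme, 1 M) above the complex of the two partners in the gas phase comes to 14.8 kcal/mol at B3LYP-D3(BJ)/def2-SVP, 16.4 kcal/mol at B3LYP/6-31G(d), 16.7 kcal/mol at M06-2X/6-31G(d), 14.8 kcal/mol at PBE0-D3(BJ)/def2-TZVP and 19.3 kcal/mol at ωB97M-V/def2-TZVP. The blind forecast of 22.5 kcal/mol for the barrier in free energy (low modes after Grimme, 1 M) above the complex of the two partners at ωB97M-V/def2-TZVP//B3LYP-D3(BJ)/def2-SVP in the gas phase lies 3.2 kcal/mol over the calculated value.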